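Notes to self on the dimethylamino shift with ring closure. What the forecaster could see: the two drawn structures, the list of bonds that change, and the level and medium that the answer would be quoted at. What it could not see: any computed energy, length or bond order.

The structures first. The reactant is `C/[CH:4]=[CH:9]\N=[C:5](\N)[N:3](C)C`, the product `C[CH:4]([CH:9]1N=[C:5]1N)[N:3](C)C`. In the reactant, C5 carries an amino group, the dimethylamino nitrogen N3 and a double bond to the chain nitrogen. That chain nitrogen is attached to C9, and C9 is double-bonded to C4, which bears a methyl group. In the product, N3 sits on C4, and C9, the chain nitrogen and C5 make a three-membered ring with a carbon-nitrogen double bond inside it. Reading the bonds off the drawings: C5-C9 forms, N3-C4 forms, N3-C5 breaks, and C9-C4 drops to a single bond. The reacting atoms N3, C5, C9 and C4 make up a ring of four atoms at the transition state.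

Now the forecast. The forecaster reasoned that N3-C5 would be costly to break, since it thought the lone pair on N3 strengthens that bond by delocalizing into the neighbouring carbon-nitrogen double bond. It reasoned that closing a small unsaturated ring would add further cost, and that the alkene would give up its conjugation with the rest of the chain. The forecaster thought that nothing in the structures would stabilize the transition state, and it argued that the migrating nitrogen could keep lone-pair donation to neither carbon while in flight. It also judged that the amino group on C5 would only partly make up for the departing donor. From all this a very high barrier was expected. The forecaster assumed that the product would lie above the reactant, so it expected a transition state like the product, that is, a late one. The forecaster pictured C5-C9 as fairly advanced there, and it expected N3-C5 to be stretched beyond that length, since it thought that this bond should be largely broken for N3 to reach C4.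

On to the calculation, geometry before energy. For the ring-closing bond the optimised saddle point has C5-C9 measuring 1.58 Å at the transition state; the forecast of 2.05 Å for C5-C9 came out 0.47 Å too long. For reference, the same bond ends as C5-C9 measuring 1.44 Å at the product end of the path. The departing bond starts as N3-C5 measuring 1.38 Å at the reactant end of the path. At the saddle point the structure shows N3-C5 measuring 1.57 Å at the transition state, and here the forecast of 2.20 Å for N3-C5 came out 0.63 Å too long. The third bond of the set appears as N3-C4 measuring 2.11 Å, on its way to N3-C4 measuring 1.46 Å at the product end of the path.

Next question: how high is the climb? A convention to fix for these notes: what follows is electronic energy at ωB97M-V/def2-TZVP on geometries from B3LYP-D3(BJ)/def2-SVP in the gas phase wherever nothing else is named, with each barrier counted from the minimum at the reactant end of the path. The two end points are separated by a 27.9 kcal/mol reaction energy in electronic energy between the minima at the two ends of the path at ωB97M-V/def2-TZVP//B3LYP-D3(BJ)/def2-SVP in the gas phase. Getting over the saddle point takes an 88.1 kcal/mol barrier in electronic energy above the minimum at the reactant end of the path at ωB97M-V/def2-TZVP//B3LYP-D3(BJ)/def2-SVP in the gas phase. The blind forecast of 55.0 kcal/mol for the barrier in electronic energy above the minimum at the reactant end of the path at ωB97M-V/def2-TZVP//B3LYP-D3(BJ)/def2-SVP in the gas phase came out 33.1 kcal/mol too low.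

Last question: how far along are the bonds at the top? A word on definitions: the bond orders are of Wiberg's kind, in the IAO basis and the charges are IAO charges, at B3LYP-D3(BJ)/def2-SVP. Bond by bond, C5-C9 has covered 68% of the way to its product bond order at the transition state, N3-C4 has covered 38% of the way to its product bond order, and N3-C5 has covered 31% of the way to its product bond order. The former double bond is found as C9-C4 with a bond order of 1.19. As to sequence, along the path C5-C9 changes before N3-C5, and the path runs in one stage. The spread among the bonds is summarised by a synchronicity of 0.75 at the transition state. Over the whole set, the three forming and breaking bonds have made 46% of their change in bond order on average at the transition state. On where that puts the saddle point along the path, the blind forecast that the transition state would be late does not hold: the saddle point is central.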